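Two alkenes face the same partner, `[CH:6]#[N+:2][CH2-:4]`. In `C[C:8](C)=[CH:5]C(F)(F)F` a trifluoromethyl group stands on C5, and in `COC[CH:5]=[C:8](C)C` a methoxymethyl group stands on C5, its oxygen one saturated carbon away from that atom. In both alkenes C5 carries one hydrogen, and C8, at the other end of the double bond, carries two methyl groups. In the partner, C6 is bonded to N2, and C4 is the methylene end on the other side of N2. The trifluoromethyl member is drawn as `[CH:6]#[N+:2][CH2-:4].C[C:8](C)=[CH:5]C(F)(F)F>>C[C:8]1(C)[CH2:4][N:2]=[CH:6][C@H:5]1C(F)(F)F`, and the methoxymethyl member is drawn alike except for the group on C5. Two bonds form, C6-C5 and C4-C8, and a five-membered ring closes. The varied group therefore sits directly on an atom that gains a bond.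

From the structures one would expect the partner to act as a nucleophile, donating from its filled frontier orbital into the empty orbital of the alkene. A trifluoromethyl group on C5 should pull electron density out of the double bond and lower that empty orbital. The forecaster reasoned that the oxygen of the methoxymethyl group would pull only weakly at that distance. It concluded that this alkene would stay essentially neutral. The forecaster judged the two groups to be of similar size at C5. It expected the trifluoromethyl member to have the lower barrier, and it guessed how wide the gap would be.

Here the level is ωB97M-V/def2-TZVP//B3LYP-D3(BJ)/def2-SVP in the gas phase, energies are told in electronic energy and a barrier is measured from the separated molecules, save where something else is named. The order of the two barriers: the blind forecast that the trifluoromethyl member would have the lower barrier holds: the barrier in electronic energy above the separated molecules at ωB97M-V/def2-TZVP//B3LYP-D3(BJ)/def2-SVP in the gas phase for the trifluoromethyl member, 7.8 kcal/mol, is lower than that for the methoxymethyl member, 11.7 kcal/mol. In the calculation, the barrier in electronic energy above the separated molecules at ωB97M-V/def2-TZVP//B3LYP-D3(BJ)/def2-SVP in the gas phase of the methoxymethyl member lies 3.9 kcal/mol above that of the trifluoromethyl member. The blind forecast of 3.0 kcal/mol for the gap by which the trifluoromethyl member would lie below the other, both barriers taken in electronic energy above the separated molecules at ωB97M-V/def2-TZVP//B3LYP-D3(BJ)/def2-SVP in the gas phase, came out 0.9 kcal/mol too small, which counts as a hit.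

Bond orders are Wiberg bond orders in the IAO basis and charges are IAO charges, at B3LYP-D3(BJ)/def2-SVP. The transition state is early in both members. Of the two forming bonds, C6-C5 at the transition state of the trifluoromethyl member, 2.42 Å, is shorter than C4-C8, 2.46 Å. In the other structure, C4-C8 at the transition state of the methoxymethyl member, 2.48 Å, is longer than C6-C5, 2.39 Å. C4-C8 and C6-C5 are about equally far along at the transition state of the trifluoromethyl member, and C6-C5 and C4-C8 are about equally far along at the transition state of the methoxymethyl member. The two members are about the same in the C6-C5 distance, the C4-C8 distance, the charge on C6 and the charge on C4, all at the transition state.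

The alkene carbons remain to be compared. At C5, the atom that bears the varied group, the charge on C5 at the transition state of the methoxymethyl member, -0.17 e, is more positive than that at the transition state of the trifluoromethyl member, -0.23 e. At the other end of the double bond, the charge on C8 at the transition state of the methoxymethyl member, -0.01 e, is more negative than that at the transition state of the trifluoromethyl member, 0.02 e. The step ends in the ring, and for that end point the reaction energy in electronic energy between the separate, relaxed molecules of the two sides at ωB97M-V/def2-TZVP//B3LYP-D3(BJ)/def2-SVP in the gas phase for the trifluoromethyl member, -74.9 kcal/mol, and that for the methoxymethyl member, -75.9 kcal/mol, are about the same. One further pair of barriers completes the comparison: the barrier in electronic energy above the separated molecules at B3LYP-D3(BJ)/def2-SVP in the gas phase for the methoxymethyl member, 8.3 kcal/mol, is higher than that for the trifluoromethyl member, 4.3 kcal/mol.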